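Let's begin with what stays the same in both reactions. You have the same nitrile, `N#Cc1ccc(OC(F)(F)F)cc1`, with a trifluoromethoxy group on its benzene ring, and it meets a three-atom chain of carbon, nitrogen and oxygen, with a positive formal charge on the nitrogen and a negative one on the oxygen. Written with its labels, the reaction is `C[C:8]#[N+:7][O-:5].FC(F)(F)Oc1ccc([C:9]#[N:1])cc1>>C[c:8]1[n:7][o:5][c:9](-c2ccc(OC(F)(F)F)cc2)[n:1]1`. Read the atoms off the drawing. Which bonds must form? C8 of the chain joins N1 of the cyano group, and O5 of the chain joins C9, giving the two new bonds C8-N1 and O5-C9. The product holds a five-membered ring of C8, N7, O5, C9 and N1. The ring's other three bonds, C8-N7, N7-O5 and N1-C9, are present in the reactants.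

What, then, is different? Only the group on C8. The hydrogen member starts from `[CH:8]#[N+:7][O-:5]`, the methyl member from `C[C:8]#[N+:7][O-:5]`. That group sits right on C8, an atom that gains a bond in the reaction. You now have three questions. What does the swap do to the barrier? What does the bond at C8 look like at the transition state? And what of the bond at the other end of the chain?

Take the barrier. Barriers are counted from the separated molecules; unless something else is named they are given in electronic energy, in the gas phase, at ωB97M-V/def2-TZVP//B3LYP-D3(BJ)/def2-SVP. In the calculation, from the hydrogen member to the methyl member the barrier in electronic energy above the separated molecules at ωB97M-V/def2-TZVP//B3LYP-D3(BJ)/def2-SVP in the gas phase goes down by 3.0 kcal/mol, from 15.5 kcal/mol to 12.5 kcal/mol. You can set a second pair of numbers beside that one: the barrier in electronic energy above the separated molecules at B3LYP-D3(BJ)/def2-SVP in the gas phase for the hydrogen member, 11.8 kcal/mol, is higher than that for the methyl member, 9.5 kcal/mol.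

Now open up each transition state, and keep both members in view as you go. The changed group stands on C8. Look next at C8-N1. How long is it in each member? In the optimised structures, C8-N1 at the transition state of the methyl member, 2.03 Å, is longer than that bond at the transition state of the hydrogen member, 1.99 Å. What about O5-C9, where the oxygen of the chain meets the cyano carbon? Here, O5-C9 at the transition state of the hydrogen member, 2.37 Å, is longer than that bond at the transition state of the methyl member, 2.25 Å.

For what comes next you need a yardstick: by bond order is meant the Wiberg bond order in the IAO basis, at B3LYP-D3(BJ)/def2-SVP. How far have the two new bonds come in each member? The computed answer is that the mean share of their change in bond order that the two forming bonds have made at the transition state of the hydrogen member, 22%, and that at the transition state of the methyl member, 22%, are about the same. As for the place on the path, the transition state is early in both members. How evenly do the two bonds change? The synchronicity at the transition state of the methyl member, 0.85, is larger than that at the transition state of the hydrogen member, 0.75. And where does the step end? The reaction energy in electronic energy between the separate, relaxed molecules of the two sides at ωB97M-V/def2-TZVP//B3LYP-D3(BJ)/def2-SVP in the gas phase for the hydrogen member, -60.8 kcal/mol, and that for the methyl member, -61.7 kcal/mol, are about the same.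

Does the O5-C9 distance at the transition state go along with the barrier here?

In this pair the lower barrier in electronic energy above the separated molecules at ωB97M-V/def2-TZVP//B3LYP-D3(BJ)/def2-SVP in the gas phase goes with the shorter O5-C9 distance at the transition state.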